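`C[C:2]#[CH:6].C1CC1[S:3][OH:4]>>C/[CH:2]=[CH:6]/[S@:3](C1CC1)=[O:4]`

`C[C:2]#[CH:6].COc1cccc([S:3][OH:4])c1>>COc1cccc([S@@:3](/[CH:6]=[CH:2]/C)=[O:4])c1`

Each of the two reactions drawn here, read from left to right, is a syn addition of a sulfenic acid to an alkyne over five centres, giving the vinyl sulfoxide.

In the cyclopropyl member and the 3-methoxyphenyl member alike, the alkyne is propyne: C6 is the terminal carbon and carries a hydrogen atom, and C2 is the internal carbon and carries the methyl group. The other partner in each is a sulfenic acid, in which S3 bears O4 and O4 bears H4. In both members C2-H4 and C6-S3 form and O4-H4 breaks, in the same step. C2-C6 is drawn as a triple bond in the alkyne and as a double bond in the product, and O4 stays on S3 as the sulfoxide oxygen, with S3-O4 going from a single to a double bond as drawn. The one group changed from one member to the other is the group on S3, itself a reacting atom that gains the new bond C6-S3. In the cyclopropyl member S3 is bonded to a carbon atom of a cyclopropyl ring; in the 3-methoxyphenyl member it is bonded to a carbon atom of a benzene ring. The cyclopropyl ring has three carbon atoms and the benzene ring six. That benzene ring carries a methoxy group meta to the point of attachment, two ring bonds from the carbon bonded to sulfur. The cyclopropyl member gives a cyclopropyl propenyl sulfoxide, and the 3-methoxyphenyl member gives a 3-methoxyphenyl propenyl sulfoxide.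

The numbers compared are barriers at B3LYP-D3(BJ)/def2-SVP in the gas phase; at 1.0 kcal/mol or less a gap counts as too close to call; no structure is optimised anew for the other kind of energy: geometries and harmonic frequencies are those of B3LYP-D3(BJ)/def2-SVP; either member's barrier starts from the separated molecules; for the free energies every molecule counts as an ideal gas at 1 atm and 298.15 K; from two separated molecules a barrier in free energy also counts the free motion that is lost when the two move as one at the saddle point, which the electronic energy leaves out. The cyclopropyl member's barrier stands at 11.8 kcal/mol and the 3-methoxyphenyl member's at 11.1 kcal/mol in electronic energy: 0.7 kcal/mol apart, and so too close to call. In free energy one finds a barrier of 21.7 kcal/mol for the cyclopropyl member and of 20.6 kcal/mol for the 3-methoxyphenyl member; between the two lies a gap of 1.1 kcal/mol, the 3-methoxyphenyl member being the lower. With the change of the kind of energy the cyclopropyl member's barrier moves by +9.9 kcal/mol and the 3-methoxyphenyl member's by +9.5 kcal/mol; taken as the 3-methoxyphenyl member's barrier less the cyclopropyl member's, the gap is -0.7 kcal/mol in electronic energy and -1.1 kcal/mol in free energy, a move of 0.4 kcal/mol. Over 274 counted pairs, made of 197 reactions of this class, a barrier's move has a median size of 10.3 kcal/mol, a gap's move one of 0.3 kcal/mol, and eight of ten gaps move by no more than 0.7 kcal/mol; among the 119 pairs with a called gap in electronic energy the order is the same in free energy for 101, the other way round for none and too close to call for 18; this pair is one of those counted. With a further pair of the class in view, the gap in electronic energy carries over to free energy as it is, within 0.7 kcal/mol in eight cases of ten; the barriers themselves move at least twice as far: 10.3 kcal/mol in the median against 0.3 kcal/mol; these numbers leave aside how near the harmonic treatment comes to the truth. For this pair the gap's move is 0.4 kcal/mol: within the 0.7 kcal/mol that covers eight cases of ten; and an order that cannot be called in electronic energy is called in free energy: the lower barrier is the 3-methoxyphenyl member's.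

How often such an estimate holds was counted on some computed cases of the class; for further cases it may hold less often.

B3LYP-D3(BJ)/def2-SVP puts the electronic barriers too low: on the same geometries ωB97M-V/def2-TZVP gives 19.0 kcal/mol for the cyclopropyl member and 16.5 kcal/mol for the 3-methoxyphenyl member. By those values the 3-methoxyphenyl member has the lower barrier.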